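I start with what is drawn. The reactant is `C[C:8]1=[C:9](N)C[C:7](N)=[N:3]N1`. It is a six-membered ring. C8 bears a methyl group and is bonded to the ring nitrogen that carries a hydrogen. C9 bears an amino group and is double-bonded to C8. A methylene carbon links C9 to C7. C7 bears the second amino group and is double-bonded to N3. N3 is bonded to the hydrogen-bearing nitrogen, and that closes the ring.

Now the product, `C[C@@:8]12N[N:3]1[C@:7]1(N)C[C@@:9]12N`. Two bonds form. C7-C9 is a new bond across the ring. C8-N3 is a new bond as well. C8-C9 drops to a single bond. C7-N3 drops to a single bond. The four reacting atoms make a ring of four atoms. The methylene carbon now sits in a three-membered ring with C7 and C9. The hydrogen-bearing nitrogen sits in a three-membered ring with C8 and N3.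

What would one expect from the drawing alone? The forecaster reasoned, mistakenly, that the amino group on C9 makes that carbon the attacking site, when that group in fact raises the nucleophilicity of the far alkene carbon, C8. It thought that C7 would be the carbon that receives the attack. So C7-C9 was expected to change before C8-N3. The forecaster pictured N3 closing onto C8 only afterwards, so it expected a path in two stages through one transition state. The forecaster judged the cage product to be costly and the four-centre closure to be disfavoured. From both it expected a high barrier, and it expected a late transition state.

Now I walk the path. I need conventions before any number. For the energies, barriers are counted from the minimum at the reactant end of the path; unless something else is named they are given in electronic energy, in the gas phase, at B3LYP-D3(BJ)/def2-SVP. For the bonds, bond orders are Wiberg bond orders in the IAO basis and charges are IAO charges.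

I look at the start of the stretch and ask where the two pairs of atoms stand. In the calculation, at 1% of the stretch of the path in which the bonds change the electronic energy at B3LYP-D3(BJ)/def2-SVP in the gas phase is 81.1 kcal/mol above the minimum at the reactant end of the path, with C7-C9 at 2.22 Å (bond order 0.02), C8-N3 at 1.85 Å (0.16).

Which of the two closures moves? On the sequence, the blind forecast that C7-C9 would change before C8-N3 along the path does not hold: along the path C8-N3 changes before C7-C9.

Next I want the top. How high is it? The climb comes out as a 98.8 kcal/mol barrier in electronic energy above the minimum at the reactant end of the path at B3LYP-D3(BJ)/def2-SVP in the gas phase. A second treatment on the same geometries yields a 90.2 kcal/mol barrier in electronic energy above the minimum at the reactant end of the path at ωB97M-V/def2-TZVP//B3LYP-D3(BJ)/def2-SVP in the gas phase. The blind forecast of 55.0 kcal/mol for the barrier in electronic energy above the minimum at the reactant end of the path at B3LYP-D3(BJ)/def2-SVP in the gas phase lies 43.8 kcal/mol under the calculated value.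

Where on the path does this top sit? Regarding its position, the blind forecast that the transition state would be late does not hold: judged by how far the bond changes have come, the transition state is central.

I move on, past the top, toward the product end. What remains to watch is the carbon-carbon distance across the ring. Here at 76% of the stretch of the path in which the bonds change the electronic energy at B3LYP-D3(BJ)/def2-SVP in the gas phase is 91.6 kcal/mol above the minimum at the reactant end of the path, with C7-C9 at 1.85 Å (bond order 0.63), C8-N3 at 1.45 Å (0.93).

One question is left. Does the path run in one sweep or in parts? The blind forecast that the path would run in two stages holds: the path runs in two stages through a single transition state, with no minimum between them.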